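Let us start at the reactant end, with every bond still as we draw it. On the board is `c1coc(/[CH:1]=[CH:7]/[CH:9]=[CH:5]\[CH:2]=[CH2:3])n1`, a chain of six labelled carbons hanging from an oxazole ring. C1 carries the oxazole. From C1 the chain runs through C7, C9, C5 and C2 and stops at the methylene end, C3. The product is `c1coc([C@H:1]2[CH2:3][CH:2]=[CH:5][CH:9]=[CH:7]2)n1`, and in it the same six carbons make a six-membered ring.

We read the changes straight off the two drawings. C3-C1 forms, and that is the only new bond. The three double bonds of the chain give way to two. C3-C2 drops to a single bond, C5-C9 drops to a single bond, and C7-C1 drops to a single bond. In between, C2-C5 rises to a double bond and C9-C7 rises to a double bond. Nothing breaks outright. The oxazole keeps all of its own bonds, and C1 becomes a stereocentre.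

So what do we want to know? How high is the climb? Where on the way does the transition state lie? And what does the new bond look like at the points we stop at?

Two conventions go on the board, so that each number has a meaning. For the energies, energies are given in electronic energy at B3LYP-D3(BJ)/def2-SVP in the gas phase, unless something else is named, and a barrier is counted from the minimum at the reactant end of the path. For the bonding, the charges are IAO charges and the bond orders are of Wiberg's kind, in the IAO basis.

Now we walk along the path, and we keep our eyes on the two chain ends, C3 and C1. Our opening stop is at the very start of the stretch: 1% into the stretch of the path in which the bonds change, the electronic energy at B3LYP-D3(BJ)/def2-SVP in the gas phase stands at 10.5 kcal/mol above the minimum at the reactant end of the path; C3-C1 is 2.73 Å long (bond order 0.07).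

How many stages lie between here and the ring? In the calculation, the path has a single stage. Where, then, is the top? We find that the transition state comes at 45% of the stretch of the path in which the bonds change, and judged by how far the bond changes have come, the transition state is early. At what point has the new bond come to its midpoint? Here C3-C1 is half changed at 52% of the stretch of the path in which the bonds change.

Next we look beyond the top, on the product side, and again at the distance between the two chain ends and at the bond order between them: 78% into the stretch of the path in which the bonds change, the electronic energy at B3LYP-D3(BJ)/def2-SVP in the gas phase stands at 8.3 kcal/mol above the minimum at the reactant end of the path; C3-C1 is 1.90 Å long (bond order 0.82).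

That leaves the height of the climb itself. Along this path the ring closure has a 19.7 kcal/mol barrier in electronic energy above the minimum at the reactant end of the path at B3LYP-D3(BJ)/def2-SVP in the gas phase. A second set of energies on the same geometries yields a 21.9 kcal/mol barrier in electronic energy above the minimum at the reactant end of the path at ωB97M-V/def2-TZVP//B3LYP-D3(BJ)/def2-SVP in the gas phase.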